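Begin at the reactant end of the path and trust only what the drawing shows, with every bond still as it stands on the left. The step as drawn is `C[C:6]([CH3:4])=[C:3](C)[N-:1][N+:2]#[C:9]c1cccc(F)c1>>C[C:6](=[CH2:4])/[C:3](C)=[N:1]\[N:2]=[CH:9]\c1cccc(F)c1`.

On the left, C9 is the nitrile carbon: it carries the fluorophenyl ring and is triple-bonded to N2, which bears the formal plus charge. N1, next to it, bears the formal minus charge and is bonded to C3. C3 carries a methyl group and is double-bonded to C6, and C6 carries two methyl groups. One of these is C4, and C4 holds H4. So H4 starts on C4 and has C9 as its goal, and the chain between them runs C4, C6, C3, N1, N2, C9, six atoms in all.

As drawn, H4-C9 forms and H4-C4 breaks. C4-C6 rises to a double bond, C3-N1 rises to a double bond, and C6-C3 drops to a single bond. N2-C9 is drawn triple on the left and double on the right. The ring and the two other methyl groups are drawn alike on both sides.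

As drawn, from left to right, this step is a [1,6] shift of hydrogen from a methyl group, cis to the dipole on the far carbon of the vinyl group, to the nitrile carbon of an N-vinyl nitrile imine, giving an azine. This shift is one of two rival steps of this nitrile imine, and this calculation does not show it to beat the other, ring closure to a 4H-pyrazole.

A drawing carries no energy and no bond order, so the conventions come now. Energies are given in electronic energy at B3LYP-D3(BJ)/def2-SVP in the gas phase and a barrier is counted from the minimum at the reactant end of the path, unless something else is named, and the charges are IAO charges and the bond orders are of Wiberg's kind, in the IAO basis.

Take H4 on the climb: where does it stand between C4 and C9? 26% of the way along the stretch of the path in which the bonds change, the electronic energy at B3LYP-D3(BJ)/def2-SVP in the gas phase lies 13.7 kcal/mol above the minimum at the reactant end of the path; H4-C9 measures 1.77 Å (bond order 0.11), H4-C4 measures 1.13 Å (0.83).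

And the saddle point: where does the transition state lie? 50% of the stretch of the path in which the bonds change lies before the transition state. How far have the bond changes come there? Judged by how far the bond changes have come at the transition state, 44% on average (under 40% early, over 60% late), the transition state is central; the per cent of the stretch says where it lies on the way, which is another measure.

How high is that saddle point? The calculation gives a 19.0 kcal/mol barrier at B3LYP-D3(BJ)/def2-SVP in the gas phase, in electronic energy, above the minimum at the reactant end of the path. Beside it stands a 20.6 kcal/mol barrier at ωB97M-V/def2-TZVP//B3LYP-D3(BJ)/def2-SVP in the gas phase, in electronic energy, above the minimum at the reactant end of the path. The path runs in one stage.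

Past the saddle point, does C9 truly hold H4, and has C4 let go of it? 95% of the way along the stretch of the path in which the bonds change, the electronic energy at B3LYP-D3(BJ)/def2-SVP in the gas phase lies 2.6 kcal/mol above the minimum at the reactant end of the path; H4-C9 measures 1.10 Å (bond order 0.87), H4-C4 measures 1.99 Å (0.04). The path goes on beyond the point at 95% of that stretch: the energy there is still 27.7 kcal/mol above the minimum at the product end of the path. The whole step comes out with a reaction energy of -25.1 kcal/mol at B3LYP-D3(BJ)/def2-SVP in the gas phase, in electronic energy, between the minima at the two ends of the path. With the geometries unchanged, a better level, ωB97M-V/def2-TZVP, gives this step a reaction energy of -32.6 kcal/mol.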